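I start with what is drawn. The dipole is `CC(=O)[N-:9][N+:6](C)=[CH2:2]`. C2 is a methylene end with two hydrogens. N6 is the central nitrogen, formally positive, and it carries a methyl group. N9 is formally negative and carries an acetyl group. The other molecule is `C1CC1[C:7]#[CH:5]`, a terminal alkyne. C5 bears one hydrogen. C7 bears a cyclopropyl group. C2-C5 forms and N9-C7 forms, so a five-membered ring closes, as drawn in `CC(=O)N1C(C2CC2)=CCN1C`.

How high would the climb be? The forecaster reasoned that the acetyl group spreads the negative charge of the dipole into the carbonyl group and should make the dipole somewhat slower to react. It thought that the alkyne carries nothing that activates it, and it expected the cyclopropyl group to help only slightly. The forecaster argued that two new single bonds replace one alkyne pi bond and the pi system of the dipole, so the step should release much energy. It expected the new ring to cost next to nothing.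

Now I need a convention: the level is ωB97M-V/def2-TZVP//B3LYP-D3(BJ)/def2-SVP in the gas phase and the energies are given in electronic energy, unless something else is named; a barrier is counted from the separated molecules. For the saddle point the calculation gives a 10.5 kcal/mol barrier in electronic energy above the separated molecules at ωB97M-V/def2-TZVP//B3LYP-D3(BJ)/def2-SVP in the gas phase. On the barrier, the blind forecast of 18.0 kcal/mol for the barrier in electronic energy above the separated molecules at ωB97M-V/def2-TZVP//B3LYP-D3(BJ)/def2-SVP in the gas phase came out 7.5 kcal/mol too high. Across the whole step I find a reaction energy of -62.7 kcal/mol in electronic energy between the separate, relaxed molecules of the two sides at ωB97M-V/def2-TZVP//B3LYP-D3(BJ)/def2-SVP in the gas phase. The blind forecast of -52.0 kcal/mol for the reaction energy in electronic energy between the separate, relaxed molecules of the two sides at ωB97M-V/def2-TZVP//B3LYP-D3(BJ)/def2-SVP in the gas phase came out 10.7 kcal/mol too high.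

I change the kind of energy next. With zero-point energy, going from electronic energy to electronic energy with zero-point energy at B3LYP-D3(BJ)/def2-SVP in the gas phase moves the barrier, counted from the separated molecules, by 1.0 kcal/mol, which counts as about the same. For enthalpy, going from electronic energy to enthalpy at B3LYP-D3(BJ)/def2-SVP in the gas phase moves the barrier, counted from the separated molecules, by 0.6 kcal/mol, which counts as about the same. After that, going from electronic energy to free energy (harmonic, 1 atm) at B3LYP-D3(BJ)/def2-SVP in the gas phase raises the barrier, counted from the separated molecules, by 13.9 kcal/mol. The standard state is the agreed pressure or concentration at which every species is counted. At the molar state the same saddle point has a 22.5 kcal/mol barrier in free energy (harmonic, 1 M) above the separated molecules at ωB97M-V/def2-TZVP//B3LYP-D3(BJ)/def2-SVP in the gas phase. With the low modes treated after Grimme it becomes a 22.8 kcal/mol barrier in free energy (low modes after Grimme, 1 M) above the separated molecules at ωB97M-V/def2-TZVP//B3LYP-D3(BJ)/def2-SVP in the gas phase.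

Last question: from where do I count? The two molecules can form a complex, and from that zero I get a 15.4 kcal/mol barrier in electronic energy above the complex of the two partners at ωB97M-V/def2-TZVP//B3LYP-D3(BJ)/def2-SVP in the gas phase.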